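For the step `C=C(N)[CH:9]=[CH2:3].C[CH2:8][CH3:5]>>C[CH:8]=[CH2:5].C=C(N)[CH2:9][CH3:3]`, how high is the barrier at each level of theory on hand, with all structures taken from one optimisation?

At the saddle point the bonds change in a ring of six atoms: C8, H8, C9, C3, H5 and C5, closed back to C8. Two hydrogens pass from one molecule to the other. The bonds C8-H8 and C5-H5 break, and H8-C9 and H5-C3 form. C8-C5 rises to a double bond and C9-C3 drops to a single bond. The amino group and the second carbon-carbon double bond stand outside this ring.

The saddle point and the minima on both sides were optimised at B3LYP-D3(BJ)/def2-SVP in the gas phase, and every other level is a single point on those structures. How high is the barrier at that level? What do the other levels give on the same structures, and how far does each lie from the geometry's own level?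

Unless something else is named, an energy here is an electronic energy at B3LYP-D3(BJ)/def2-SVP in the gas phase, and a barrier is counted from the separated molecules. The calculation finds a barrier of 43.4 kcal/mol in electronic energy above the separated molecules at B3LYP-D3(BJ)/def2-SVP in the gas phase. The first single point on these structures yields a barrier of 50.2 kcal/mol in electronic energy above the separated molecules at B3LYP/def2-SVP//B3LYP-D3(BJ)/def2-SVP in the gas phase. The next single point yields a barrier of 51.1 kcal/mol in electronic energy above the separated molecules at M06-2X/def2-TZVP//B3LYP-D3(BJ)/def2-SVP in the gas phase.

Now the two sides of the step, each taken as separate molecules. The optimised minima have a reaction energy in electronic energy between the separate, relaxed molecules of the two sides at B3LYP-D3(BJ)/def2-SVP in the gas phase that comes to 3.2 kcal/mol. The first single point returns a reaction energy in electronic energy between the separate, relaxed molecules of the two sides at B3LYP/def2-SVP//B3LYP-D3(BJ)/def2-SVP in the gas phase that comes to 3.3 kcal/mol. The next single point returns a reaction energy in electronic energy between the separate, relaxed molecules of the two sides at M06-2X/def2-TZVP//B3LYP-D3(BJ)/def2-SVP in the gas phase that comes to 2.0 kcal/mol.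

What remains is the gap between the geometry's own level and each single point, in the same order. The geometry's own level carries a dispersion term. At B3LYP-D3(BJ)/def2-SVP, in electronic energy, the D3(BJ) dispersion term lowers the barrier, counted from the separated molecules, by 6.8 kcal/mol. Going from B3LYP-D3(BJ)/def2-SVP to M06-2X/def2-TZVP//B3LYP-D3(BJ)/def2-SVP, in electronic energy in the gas phase, raises the barrier, counted from the separated molecules, by 7.7 kcal/mol.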